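`CC(C)C[C:2]#[N+:4][S-:9].CS[CH:7]=[CH2:3]`

An isobutyl group sits on C2 and a methylthio group on C7 in the reaction `CC(C)C[C:2]#[N+:4][S-:9].CS[CH:7]=[CH2:3]>>CS[C@H:7]1[C:2](CC(C)C)=[N:4][S:9][CH2:3]1`. As drawn, from left to right, this step is a 1,3-dipolar cycloaddition of a nitrile sulfide to an alkene. The nitrile sulfide `CC(C)C[C:2]#[N+:4][S-:9]` is an open chain of three reacting atoms: C2 is triply bonded to N4, and N4 is singly bonded to S9. N4 carries the formal positive charge and S9 the formal negative charge. C2 bears no hydrogen; its one substituent is attached through a methylene carbon, and that carbon is bonded to a carbon bearing two methyl groups. The alkene `[CH2:3]=[CH:7]SC` is methyl vinyl sulfide, with C7 and C3 joined by a double bond. C7 bears the sulfur atom of the methylthio group and one hydrogen; C3 is a methylene end with two hydrogens and no other substituent. Each end of the three-atom unit meets one end of the alkene: C2 is paired with C7, the carbon bearing the methylthio group, and S9 is paired with C3, the methylene end. The new bond C2-C7 forms between two carbon atoms, and the new bond S9-C3 forms between sulfur and carbon. Two bonds form in this step, and none breaks. C2-N4 drops to a double bond, and C7-C3 drops to a single bond. The product `CS[C@@H:7]1[CH2:3][S:9][N:4]=[C:2]1CC(C)C` holds a new five-membered ring of C2, N4, S9, C3 and C7, with no formal charge on N4 or S9. In that ring C2 keeps the isobutyl group, C7 is a stereocentre bearing the methylthio group and one hydrogen, and C3 is a methylene group bonded to S9. On geometries from B3LYP-D3(BJ)/def2-SVP throughout: electronic energies in the gas phase, with barriers from the separated molecules. This step's barrier is 4.8 kcal/mol at B3LYP-D3(BJ)/def2-SVP and 8.4 kcal/mol at B3LYP-D3(BJ)/def2-TZVP: it moves by +3.6 kcal/mol. The class's own record, 462 steps computed alike: a median move of +3.0 kcal/mol, eight of ten from +2.2 kcal/mol to +4.2 kcal/mol: this step lies inside that span. Add the class's median to a barrier at B3LYP-D3(BJ)/def2-SVP: in eight of ten or more of these steps the sum lay within 1.2 kcal/mol of the barrier at B3LYP-D3(BJ)/def2-TZVP; on a next step of the class allow for as much. This step's own sum, 7.8 kcal/mol, misses its barrier at B3LYP-D3(BJ)/def2-TZVP by 0.6 kcal/mol: within the allowance; with nothing added the two barriers lie 3.6 kcal/mol apart; this step is one of the 462 steps counted.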